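As drawn, the reactant `[H]/[N:3]=[C:1](/[C:4](O)=[N:9]/O)[NH:6]C` carries three nitrogen atoms around a pair of neighbouring carbons. C1 is double bonded to the imine nitrogen N3, which bears a hydrogen, and single bonded to N6, which bears a methyl group and a hydrogen. Next to C1 stands C4, which carries a hydroxyl group and is double bonded to N9; N9 in turn bears a hydroxyl group of its own. In the product `C[NH:6][N:9](O)[C:4](O)=[C:1]=[NH:3]` the methylamino nitrogen has changed its place. N6-N9 forms and N6-C1 breaks. C4-C1 rises to a double bond, and C4-N9 drops to a single bond. The atoms N6, C1, C4 and N9 make up the ring of four atoms through which the transfer passes.

What would one expect from these structures alone? The forecaster reasoned that a shift of nitrogen across a ring of four atoms has poor orbital overlap and should be costly. It reasoned further that the carbon-nitrogen bond given up is strong, while the nitrogen-nitrogen bond obtained was thought to be weak. The forecaster judged that the product should lie above the reactant in energy, and it concluded that the transition state would be late. The forecaster pictured the methylamino nitrogen leaving the carbon as the opening event, so that the new bond would be made only afterwards. The path was therefore expected to run in two stages through a single transition state.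

Two conventions are needed for following the path: barriers are counted from the minimum at the reactant end of the path; unless something else is named they are given in electronic energy, in the gas phase, at B3LYP-D3(BJ)/def2-SVP, and the bond orders are of Wiberg's kind, in the IAO basis.

The place to look at the reactant end is the distance across the ring, from the methylamino nitrogen to the oxime nitrogen, set against the bond that still ties it to the carbon. The calculation gives a point there: 1% into the stretch of the path in which the bonds change, the electronic energy at B3LYP-D3(BJ)/def2-SVP in the gas phase stands at 35.1 kcal/mol above the minimum at the reactant end of the path; N6-N9 is 2.34 Å long (bond order 0.03), N6-C1 is 1.41 Å long (1.08).

The next thing to look at is the same pair of contacts in the middle of the stretch. In the calculation, 50% into that stretch the energy stands at 90.0 kcal/mol; N6-N9 is 1.77 Å long (bond order 0.64), N6-C1 is 1.52 Å long (0.84).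

On the sequence of the two events: the blind forecast that N6-C1 would change before N6-N9 along the path does not hold: along the path N6-N9 changes before N6-C1. On the number of stages: the forecast that the path would run in two stages does not hold: the path has a single stage.

Where does the top of the path lie? On the position: the forecast that the transition state would be late does not hold: judged by how far the bond changes have come, the transition state is central.

How high is that top? The calculation gives a barrier of 90.2 kcal/mol in electronic energy above the minimum at the reactant end of the path at B3LYP-D3(BJ)/def2-SVP in the gas phase. With the second functional on the same geometry the calculation gives a barrier of 90.4 kcal/mol in electronic energy above the minimum at the reactant end of the path at ωB97M-V/def2-TZVP//B3LYP-D3(BJ)/def2-SVP in the gas phase. On the height: the blind forecast of 55.0 kcal/mol for the barrier in electronic energy above the minimum at the reactant end of the path at B3LYP-D3(BJ)/def2-SVP in the gas phase came out 35.2 kcal/mol too low.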